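Question: in the step `O=[c:6]1[o:1][n:4][c:9](-[c:8]2ccccc2-c2cccnc2)[o:7]1>>O=[C:6]=[O:1].c1cncc(-c2cccc[c:8]2[N:4]=[C:9]=[O:7])c1`, what is each molecule, and which bonds between labelled atoms are new on the product side and which are gone?

Answer: the reactant `O=[c:6]1[o:1][n:4][c:9](-[c:8]2ccccc2-c2cccnc2)[o:7]1` carries a benzene ring on C9, bonded through C8, and the ring carbon next to C8 bears a pyridine ring, joined through a carbon one atom away from the pyridine nitrogen. The step drawn here, read from left to right, is a loss of carbon dioxide from a dioxazolone to an isocyanate (the Lossen type).

The heterocycle of the reactant is a five-membered ring. It runs C6, O1, N4, C9, O7 and back to C6, and C6 also bears a carbonyl oxygen outside the ring. N4 carries no substituent: its two neighbours are O1 and C9.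

The product side holds two molecules. `O=[C:6]=[O:1]` is carbon dioxide, built from C6, O1 and the carbonyl oxygen of the reactant. `[O:7]=[C:9]=[N:4][c:8]1ccccc1-c1cccnc1` is the isocyanate, a chain of N4, C9 and O7 attached through N4 to C8 of the benzene ring, which still bears its pyridine ring.

One bond is new: C8-N4 forms. Three bonds are gone: C8-C9 breaks, N4-O1 breaks and C6-O7 breaks. C9-O7 rises to a double bond, and O1-C6 rises to a double bond. On the product side, C9 has two neighbours, N4 and O7, and C6 has two neighbours, both of them oxygen atoms. N4 has C8 and C9 as its neighbours there.

Both levels are run on one set of geometries, from B3LYP-D3(BJ)/def2-SVP; the comparison is of electronic energies in the gas phase; reaction energies are differences between the separate, relaxed molecules of the two sides. The reaction energy of this step is -44.3 kcal/mol at B3LYP-D3(BJ)/def2-SVP, -47.8 kcal/mol at B3LYP-D3(BJ)/def2-TZVP; the shift is -3.5 kcal/mol. Over 256 counted steps of this class, the shift has its median at -3.9 kcal/mol; -4.5 kcal/mol to -3.5 kcal/mol holds eight of ten; this step is among those counted and lies at the upper end of that span. For a further step of this class, take 3.9 kcal/mol off the value at B3LYP-D3(BJ)/def2-SVP, and the result estimates that step's reaction energy at B3LYP-D3(BJ)/def2-TZVP, allowing 0.6 kcal/mol (how far that span reaches from its median); the margin tells how well the one level can stand in for the other in this class, not how accurate either is. This step by the rule: -44.3 kcal/mol less 3.9 kcal/mol comes to -48.2 kcal/mol; the value computed at B3LYP-D3(BJ)/def2-TZVP is -47.8 kcal/mol; the two values lie 0.4 kcal/mol apart, inside the margin.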